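Begin with me at the reactant end of the path, before any bond has started to change. Two separate molecules stand there, and on the board you have the whole step: `[CH2:8]=[S+:1][O-:2].C[C:7]#[C:6]c1ncco1>>C[C:7]1=[C:6](c2ncco2)[CH2:8][S:1][O:2]1`. As drawn, from left to right, this step is a 1,3-dipolar cycloaddition of a sulfine (a thiocarbonyl oxide) to an alkyne.

What is the molecule on the left? It is `[CH2:8]=[S+:1][O-:2]`, a chain of three atoms, C8, S1 and O2. A double bond joins C8 to S1, and a single bond joins S1 to O2. S1 carries the formal positive charge and O2 the formal negative one. C8 is a methylene end with two hydrogens, and S1 and O2 carry no further group.

And the other molecule? It is `C[C:7]#[C:6]c1ncco1`, with a triple bond between C6 and C7. What sits on those two carbons? C7 carries a methyl group. C6 carries an oxazole ring, a five-membered ring of one oxygen, one nitrogen and three carbons. That ring is joined to C6 through the ring carbon standing between its oxygen and its nitrogen. Each end of the alkyne therefore bears one group, and the two groups differ.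

Which bonds have to change? Two bonds form. C8-C6 joins the methylene end of the sulfine to the alkyne carbon bearing the oxazole ring. O2-C7 joins the oxygen end of the sulfine to the alkyne carbon bearing the methyl group. C8-S1 drops to a single bond, and C6-C7 drops to a double bond. S1-O2 is drawn as a single bond on both sides of the arrow, and the formal charges on S1 and O2 are absent from the product. No atom leaves, and no bond is drawn as breaking.

What do you have at the far end of the path? The product is `C[C:7]1=[C:6](c2ncco2)[CH2:8][S:1][O:2]1`, a five-membered ring running C7, O2, S1, C8, C6 and back to C7. The methyl group stays on C7, next to O2. The oxazole ring stays on C6, next to the methylene carbon C8, and none of its own bonds is among those that change.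

Between the two ends lies the saddle point, where the reacting atoms form a ring of five atoms. How far have the two forming bonds come there, and where does this step stand among its like?

Energies are electronic, at B3LYP-D3(BJ)/def2-SVP in the gas phase, counted from the complex of the two partners; how far a bond has come means the share made of its change in Wiberg bond order between the path's two ends. 18.2 kcal/mol up to the saddle point, -60.7 kcal/mol from end to end of the path. The saddle point has C8-C6 at 2.18 Å (bond order 0.34) and O2-C7 at 2.24 Å (bond order 0.26). At the saddle point the two forming bonds have come 29% of their way on the mean; its class, 405 steps computed alike, has a median of 30%, with eight of ten from 28% to 31%: this step lies at the lower edge of that span, within a point of its end. Up to a reaction energy of -57.5 kcal/mol, their median, these steps make up the more downhill half, with saddle points at a median of 29%; the other half at 30%: within a point of each other: in this class the two halves do not part; this step is of the more downhill half. Three classes computed alike, in the order of their median reaction energies, each with that median and with the median of how far the bonds have come at its saddle points: this step's class, 405 steps: -57.5 kcal/mol, 30%; a cycloreversion of a primary ozonide to a carbonyl oxide and a carbonyl compound, 32 steps: -10.1 kcal/mol, 54%; an ester pyrolysis (syn elimination of an acid from a carboxylic or carbonic ester), 54 steps: +9.6 kcal/mol, 53%. On a next step of this step's class allow for 2 points to either side of the class's median: eight of ten or more of its steps lie within that. The def2-SVP basis is too small for the bonds of oxidised sulfur. On the same geometries the more reliable ωB97M-V/def2-TZVP gives this step a barrier of 24.3 kcal/mol and a reaction energy of -51.4 kcal/mol. At ωB97M-V/def2-TZVP the median reaction energy for this step's class would be about -50 kcal/mol in place of -57.5 kcal/mol.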